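Each reacting atom of this cycloaddition can be read off the drawings. In the diazo compound `C[CH:7]=[N+:1]=[N-:6]` the terminal carbon C7 carries a methyl group and one hydrogen, N1 stands in the middle, and N6 is the bare far end. In the alkene `CCC[C:9]1=[CH:3]CCC1` the double bond C9-C3 belongs to a five-membered ring. C9 carries the propyl group and a ring methylene, while C3 carries one hydrogen and the other ring methylene. The two ends of the three-atom unit must bond to the two alkene carbons, so two bonds form and a new five-membered ring closes. C7-N1 drops to a single bond, and so does C9-C3.

The fork lies in which end goes to which alkene carbon. Paths 1 and 2 form C7-C9 and N6-C3, while paths 3 and 4 form C7-C3 and N6-C9. Path 1 gives `CCC[C@:9]12CCC[C@H:3]1[N:6]=[N:1][C@H:7]2C` and path 2 gives `CCC[C@@:9]12CCC[C@@H:3]1[N:6]=[N:1][C@H:7]2C`. Path 3 gives `CCC[C@:9]12CCC[C@H:3]1[C@H:7](C)[N:1]=[N:6]2` and path 4 gives `CCC[C@@:9]12CCC[C@@H:3]1[C@H:7](C)[N:1]=[N:6]2`. Within each pair the bonds are the same, and the products differ in the configuration drawn at C9 and C3 relative to C7. At each transition state the reacting atoms form a ring of five atoms.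

The forecaster reasoned that paths 3 and 4 would lie below paths 1 and 2. Paths 1 and 2 would join C7 and its methyl group to C9 and its propyl group, a carbon-carbon bond between two branched centres that should cost more at the transition state. The forecaster expected that path 3 would lie below path 4 because path 4 would tuck the methyl group on C7 under the ring. For paths 1 and 2 the forecaster expected that path 2 would lie below path 1 because the propyl chain could rotate out of the way while the ring carbon could not.

What follows is electronic energy at ωB97M-V/def2-TZVP on geometries from B3LYP-D3(BJ)/def2-SVP in the gas phase, with each barrier counted from the separated molecules, wherever nothing else is named. The blind forecast that the barriers would rise in the order path 3, path 4, path 2 and path 1 holds as far as the calculation tells them apart: in rising order of the barrier in electronic energy above the separated molecules at ωB97M-V/def2-TZVP//B3LYP-D3(BJ)/def2-SVP in the gas phase: path 3, 15.1 kcal/mol, and path 4, 15.4 kcal/mol, about the same; path 1, 16.6 kcal/mol, and path 2, 16.9 kcal/mol, about the same.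

For the pair that forms C7-C3 and N6-C9, the barrier in electronic energy above the separated molecules at ωB97M-V/def2-TZVP//B3LYP-D3(BJ)/def2-SVP in the gas phase of path 3 and that of path 4 lie 0.3 kcal/mol apart, which counts as about the same. Path 3 and path 4 lie too close to name a winner. Between the two pairs, the barrier in electronic energy above the separated molecules at ωB97M-V/def2-TZVP//B3LYP-D3(BJ)/def2-SVP in the gas phase of path 1 lies 1.5 kcal/mol above that of path 3. In the same comparison, the barrier in electronic energy above the separated molecules at ωB97M-V/def2-TZVP//B3LYP-D3(BJ)/def2-SVP in the gas phase of path 2 lies 1.8 kcal/mol above that of path 3.

What do the transition states themselves look like? The charges are IAO charges and the bond orders are of Wiberg's kind, in the IAO basis, at B3LYP-D3(BJ)/def2-SVP. The transition state is early in all four paths. On average the two forming bonds stand at 32% of their change in bond order at the transition state of path 1, and at the transition state of path 1, C7-C9 and N6-C3 are about equally far along. Path 1 shows a synchronicity of 0.95 at the transition state of path 1. Path 4 forms C7-C3 and N6-C9, and on average the two forming bonds stand at 31% of their change in bond order at the transition state of path 4; C7-C3 and N6-C9 are about equally far along at the transition state of path 4. Path 4 shows a synchronicity of 0.92 at the transition state of path 4. Path 2 forms the same bonds as path 1, and on average the two forming bonds stand at 32% of their change in bond order at the transition state of path 2; at the transition state of path 2, C7-C9 and N6-C3 are about equally far along. Path 2 shows a synchronicity of 0.95 at the transition state of path 2. For path 3, on average the two forming bonds stand at 30% of their change in bond order at the transition state of path 3, beside a synchronicity of 0.90 at the transition state of path 3.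

C3 bonds to N6 on path 1 and to C7 on path 4. On the alkene carbons, path 1 has C3 with a charge of -0.17 e at the transition state of path 1 and C9 with a charge of -0.01 e. Path 4 has C3 with a charge of -0.17 e at the transition state of path 4 and C9 with a charge of 0.00 e.

Turning to the two sides of the overall reaction, in rising order of the reaction energy in electronic energy between the separate, relaxed molecules of the two sides at ωB97M-V/def2-TZVP//B3LYP-D3(BJ)/def2-SVP in the gas phase: path 3, -44.4 kcal/mol, and path 4, -43.6 kcal/mol, about the same; path 1, -41.5 kcal/mol; path 2, -39.9 kcal/mol. Does the reaction energy go along with the barrier here?

Among the four paths, in every pair that differs in both, the lower barrier in electronic energy above the separated molecules at ωB97M-V/def2-TZVP//B3LYP-D3(BJ)/def2-SVP in the gas phase goes with the lower reaction energy between the separate, relaxed molecules of the two sides.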